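Look at the two molecules as drawn before you think about any energy. The first partner is `O=[CH:3][CH2:4]O`: C3 is an aldehyde carbon, and its neighbour C4 is a methylene carbon that carries a hydroxyl group. The second partner is `CO[CH:1]=[CH2:6]`: C1 bears a methoxy group, and C6 is the unsubstituted methylene end of the double bond. The product is `CO[CH:1]([CH2:6][CH:3]=O)[CH2:4]O`. What has to happen? C3-C6 forms and C4-C1 forms, while C4-C3 breaks. C1-C6 drops to a single bond. The two alkene carbons end up sitting between C3 and C4, and the reacting atoms make a ring of four atoms at the transition state.

What would you expect with nothing but these drawings? The forecaster reasoned that the ether oxygen pushes electron density onto C6, and it reasoned that C1 could tolerate positive character. It thought that C3 would act as the electrophile, so the opening event should be attack of C6 on C3. The forecaster pictured a migration afterwards, in which the oxygen on C3 would push back and C4 would move over to C1. It expected C4-C3 to loosen somewhat ahead of the closing of C4-C1, since the migrating carbon should be released before it can bond again. From this the forecaster concluded that the path should show two stages through one saddle point. It guessed that the transition state would be central. The forecaster argued that charge separation in a neutral, uncatalysed addition should be costly, with a carbon migration on top of it.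

Now walk along the computed path with me. Two conventions come before anything else. On energies, the level is B3LYP-D3(BJ)/def2-SVP in the gas phase and the energies are given in electronic energy, unless something else is named; a barrier is counted from the complex of the two partners. On the bonds, bond orders are Wiberg bond orders in the IAO basis and charges are IAO charges.

Stop at a point on the way up and check each of the three carbon-carbon contacts in turn: 26% into the stretch of the path in which the bonds change, the electronic energy at B3LYP-D3(BJ)/def2-SVP in the gas phase stands at 40.4 kcal/mol above the complex of the two partners; C4-C1 is 2.55 Å long (bond order 0.01), C3-C6 is 1.83 Å long (0.47), C4-C3 is 1.66 Å long (0.89). Keep your eye on the same three distances as you move on to the region of the summit. Where does the summit lie? In the calculation, the transition state comes at 47% of the stretch of the path in which the bonds change. The top of the climb amounts to a barrier of 56.9 kcal/mol in electronic energy above the complex of the two partners at B3LYP-D3(BJ)/def2-SVP in the gas phase. A second level on the same geometry yields a barrier of 60.3 kcal/mol in electronic energy above the complex of the two partners at ωB97M-V/def2-TZVP//B3LYP-D3(BJ)/def2-SVP in the gas phase. For the height, then, the blind forecast of 45.0 kcal/mol for the barrier in electronic energy above the complex of the two partners at B3LYP-D3(BJ)/def2-SVP in the gas phase lies 11.9 kcal/mol under the calculated value.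

Take one more stop, just past the summit, and look again at what holds C4: 50% into the stretch of the path in which the bonds change, the electronic energy at B3LYP-D3(BJ)/def2-SVP in the gas phase stands at 56.5 kcal/mol above the complex of the two partners; C4-C1 is 2.40 Å long (bond order 0.25), C3-C6 is 1.58 Å long (0.85), C4-C3 is 2.00 Å long (0.49). As to location, the blind forecast that the transition state would be central holds: judged by how far the bond changes have come, the transition state is central.

Which bond sets the pace? Along the path C4-C1 lags behind C3-C6. Likewise, along the path C4-C3 lags behind C3-C6. That leaves the two bonds at C4, where the blind forecast that C4-C3 would change before C4-C1 along the path has the numbers leaning in its favour: they put C4-C3 ahead, though not by enough on every measure for a firm call. And the overall shape of the path? The forecast that the path would run in two stages does not hold: the path runs in one stage.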